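Given `N#CC[C:7]1=[C:6](Cl)[CH2:4][C:3](=[O:2])[CH2:8]1>>N#CC[C:7]([C:6](Cl)=[CH2:4])=[CH2:8].[C-:3]#[O+:2]`, which bonds between the labelled atoms are made and broken, and what barrier does the step have?

The step drawn here, read from left to right, is a cheletropic loss of carbon monoxide from a cyclic ketone to a diene.

The bonds to break are C4-C3 and C8-C3, the two bonds that tie the carbonyl carbon C3 to its ring neighbours. No pair of atoms that stands apart in the reactant is joined by a new bond in this step; every other change is a change of order between atoms already bonded to each other.

The ketone `N#CC[C:7]1=[C:6](Cl)[CH2:4][C:3](=[O:2])[CH2:8]1` is a five-membered carbocycle with the ring atoms C3, C4, C6, C7 and C8. C3 carries the carbonyl oxygen O2. C4 and C8 are methylene carbons, one on each side of C3, and each bears two hydrogens. C6 and C7 share the ring double bond. C6 bears the chlorine atom and is bonded to C4. C7 bears a cyanomethyl group, a methylene carrying the cyano group, and is bonded to C8.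

C4-C6 rises to a double bond, and C7-C8 rises to a double bond. C6-C7 drops to a single bond. C3-O2, the carbonyl double bond, becomes the triple bond of carbon monoxide `[C-:3]#[O+:2]`, a separate molecule with a formal negative charge on C3 and a formal positive charge on O2. No hydrogen changes its carbon, and the cyanomethyl group stays on C7.

The diene `[CH2:4]=[C:6](Cl)[C:7](=[CH2:8])CC#N` is an open chain: C4 and C8 are now its two terminal methylene ends, and C6 and C7 are its inner carbons, joined to each other.

In this class one molecule passes through the saddle point; level, geometries and harmonic frequencies: B3LYP-D3(BJ)/def2-SVP; an ideal gas, 298.15 K, 1 atm; barriers count from the reactant at its lowest located minimum. The Gibbs free energy of activation is the electronic barrier plus the changes in zero-point energy and thermal enthalpy, plus the entropy term, which is minus the temperature times the change in entropy. In electronic energy 54.7 kcal/mol, in free energy 52.1 kcal/mol: this reaction's correction comes to -2.6 kcal/mol. One molecule keeps its translation and nearly all its rotation: the entropy term alone comes to -0.5 kcal/mol. 383 reactions counted for the class: a median correction of -3.0 kcal/mol, four in five between -3.6 kcal/mol and -2.4 kcal/mol; here it lies inside that range. Taking 3.0 kcal/mol off the electronic barrier of each of these reactions gave the one in free energy to within 0.6 kcal/mol in at least four cases in five: the margin to keep. Here: 51.7 kcal/mol with the median correction, 52.1 kcal/mol by the calculation: 0.4 kcal/mol apart, inside the margin.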